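Let us put this one on the board. We begin with what the forecaster could see: two drawn molecules, the list of bonds that change, the level and the medium. What it could not see was any length, any charge or any energy along the path. Partner A is `[OH:4][CH2:7]NO`, which bears H7, O4, C7 and H4, and partner B is `[NH:6]=[C:8]=O`, which bears N6 and C8.

In partner A, C7 carries H7, the hydroxyl oxygen O4 with its H4, and a nitrogen that bears a hydroxyl group of its own. In partner B, C8 stands between N6 and an oxygen, with a double bond to each. Two bonds form, C8-H7 and N6-H4, and two break, C7-H7 and O4-H4. C7-O4 rises to a double bond and N6-C8 drops to a single bond. Both hydrogens leave partner A and both arrive on partner B. Drawn out, H7, C7, O4, H4, N6 and C8 form a ring of six atoms at the transition state.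

The forecaster pictured a double hydrogen transfer, with H4 going over to N6 as a proton and H7 going over to C8 like a hydride. The forecaster reasoned that the lone pair on the nitrogen at C7 would push electron density toward the departing H7. It reasoned that O4 would become a carbonyl oxygen as H4 departed and that both ends of partner A would cooperate. The forecaster expected C8 to be strongly electrophilic and N6 to be basic enough to take the proton. The forecaster argued that breaking C7-H7 in a cyclic array would still be costly. The forecaster concluded with a single figure for the barrier. It expected a stretched C7-H7 and an N6-H4 already rather short at the saddle point. The whole transition state should be central.

Now we turn to the calculation, and we take the geometry of the ring before anything else. The path opens with C7-H7 at 1.11 Å at the reactant end of the path and reaches C7-H7 at 1.30 Å at the transition state. The forecast of 1.32 Å for C7-H7 came out 0.02 Å too long, which counts as a hit. Moving across the ring to the nitrogen, the optimised saddle point has N6-H4 at 1.27 Å, on the way to N6-H4 at 1.03 Å at the product end of the path. The blind forecast of 1.25 Å for N6-H4 at the transition state came out 0.02 Å too short, which counts as a hit. The remaining pair of the ring stands at C8-H7 at 1.42 Å and O4-H4 at 1.20 Å.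

For the look of the saddle point we need one more convention on the board: charges are IAO charges and bond orders are Wiberg bond orders in the IAO basis, at B3LYP-D3(BJ)/def2-SVP. Let us write the hydrogen on its way from carbon to carbon beside the hydrogen on its way from oxygen to nitrogen. The bond order of C8-H7 at the transition state, 0.36, is smaller than that of N6-H4, 0.46. The bond order of O4-H4 at the transition state, 0.43, is smaller than that of C7-H7, 0.54. The two bonds between heavy atoms come in with a C7-O4 bond order of 1.20 at the transition state and an N6-C8 bond order of 1.56.

Put on a common scale, C8-H7 has made 41% of its change in bond order, and C7-H7 has made 42% of its change in bond order. On the other hydrogen, N6-H4 has made 52% of its change in bond order, and O4-H4 has made 51% of its change in bond order. N6-H4 and O4-H4 are about equally far along at the transition state. Across the ring, along the path N6-H4 and C8-H7 change together. On average the four forming and breaking bonds stand at 47% of their change in bond order at the transition state, with a synchronicity of 0.93 at the transition state. As for the position of the saddle point along the path, the blind forecast that the transition state would be central holds: this is a central transition state.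

Where does the charge go on the way there? Partner A has given up 0.11 e of charge at the transition state, and partner B has taken up 0.11 e of charge at the transition state. At C7 the calculation runs from a charge of 0.05 e on C7 at the reactant end of the path to a charge of 0.18 e on C7 at the transition state. At C8 it runs from a charge of 0.54 e on C8 at the reactant end of the path to a charge of 0.44 e on C8 at the transition state.

Now the energy. What follows is electronic energy at ωB97M-V/def2-TZVP on geometries from B3LYP-D3(BJ)/def2-SVP in the gas phase wherever nothing else is named, with each barrier counted from the complex of the two partners. For the step as a whole, the calculation delivers a reaction energy of -14.6 kcal/mol in electronic energy between the minima at the two ends of the path at ωB97M-V/def2-TZVP//B3LYP-D3(BJ)/def2-SVP in the gas phase. How high is the saddle point? In the calculation, on the geometries optimised at B3LYP-D3(BJ)/def2-SVP, the saddle point's and those of the minima on both sides, the barrier in electronic energy above the complex of the two partners in the gas phase comes to 33.5 kcal/mol at B3LYP-D3(BJ)/def2-SVP, 42.8 kcal/mol at M06-2X/def2-TZVP and 42.9 kcal/mol at ωB97M-V/def2-TZVP. The blind forecast of 28.0 kcal/mol for the barrier in electronic energy above the complex of the two partners at ωB97M-V/def2-TZVP//B3LYP-D3(BJ)/def2-SVP in the gas phase came out 14.9 kcal/mol too low.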